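In `CC(C)[C@@:3](C)([CH3:4])[S@@:6](C)=[O:8]>>CC(C)[C:3](C)=[CH2:4].C[S:6][OH:8]` H4-O8 forms, H4-C4 breaks and C3-S6 breaks. As drawn, from left to right, this step is a sulfoxide syn elimination. The reactant is a sulfoxide: S6 bears a methyl group, O8 and C3. C3 carries a methyl group, an isopropyl group and the methyl carbon C4, and S6 is drawn as a stereocentre. H4 passes from C4 to O8, and C4-C3 rises to a double bond. One product is an alkene with a methylene end at C4 and the methyl and isopropyl groups on C3. The other is a sulfenic acid, in which S6 is bonded to its methyl group and, by a single bond, to O8, and O8 bears the former H4. The level is B3LYP-D3(BJ)/def2-SVP throughout, and the kind of energy is electronic; the structures are the gas-phase ones throughout, and a solvent model is laid on them in single-point calculations; every barrier is taken from the reactant at its lowest located minimum. The barrier of this step is 20.7 kcal/mol in the gas phase, 22.9 kcal/mol in a conductor-like polarizable continuum model of acetonitrile: the change of medium shifts the barrier by +2.2 kcal/mol. In the class as counted, 106 steps, the median shift of the barrier is +2.0 kcal/mol; eight of ten lie between +0.8 kcal/mol and +3.0 kcal/mol; this step, itself counted, lies within that span. When a further step of the class is taken up, the barrier in the conductor-like model of acetonitrile is estimated as the one in the gas phase plus 2.0 kcal/mol; the margin on that is 1.2 kcal/mol, the farthest that the span runs from its median; the margin speaks of the shift alone and leaves open whether the continuum model is right; at 1.2 kcal/mol the margin is over half of the median's 2.0 kcal/mol: the rule says which way the barrier shifts rather than how far. With this step's own numbers the rule reads 20.7 kcal/mol plus 2.0 kcal/mol, or 22.7 kcal/mol; in the conductor-like model of acetonitrile the calculation finds 22.9 kcal/mol, and that leaves 0.2 kcal/mol, inside the margin; had nothing been added, 2.2 kcal/mol would lie between the two. With the geometries unchanged, a better level, ωB97M-V/def2-TZVP, gives this step a gas-phase barrier of 33.5 kcal/mol.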